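`CC(=O)[CH:7]=[N+:4]=[N-:6].NC(=O)[CH:8]=[CH2:9]`

Two bonds have to be made here, C7-C9 and N6-C8. Nothing in the drawing is cut outright. The partners are the diazo ketone `CC(=O)[CH:7]=[N+:4]=[N-:6]` and the acrylamide `NC(=O)[CH:8]=[CH2:9]`, and what comes out is the ring compound `CC(=O)[C@@H:7]1[N:4]=[N:6][C@H:8](C(N)=O)[CH2:9]1`.

Reading the labels off the drawings: C7 is the carbon of the diazo ketone that carries the acetyl group, N4 is the middle nitrogen and N6 is the terminal one. In the acrylamide, C9 is the methylene end and C8 is the carbon that bears the amide group. The acetyl-bearing carbon therefore joins the methylene end, and the terminal nitrogen joins the amide-bearing carbon. In the drawn product C7-N4 drops to a single bond, and C9-C8 drops to a single bond. The product ring has five members, C7, N4, N6, C8 and C9, with the acetyl group and the amide group on the two carbons next to the nitrogens. At the transition state the reacting atoms form a ring of five atoms.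

That leaves several things open which the drawings cannot tell. How high is the barrier? Where on the way from the partners to the ring does the top of the hill lie? Is there any stopping place on the route? And how long are the two new bonds at a given point of the climb?

A word on bookkeeping comes ahead of any value: barriers are counted from the complex of the two partners; unless something else is named they are given in electronic energy, in the gas phase, at B3LYP-D3(BJ)/def2-SVP. For the bonds, the charges are IAO charges and the bond orders are of Wiberg's kind, in the IAO basis.

On the question of a stopping place, the path has a single stage.

Now walk along the route from the reactant end. The things to watch are the two gaps, between C7 and C9 and between N6 and C8, and the energy that goes with them. On the way up, 24% into the stretch of the path in which the bonds change, the electronic energy at B3LYP-D3(BJ)/def2-SVP in the gas phase stands at 12.7 kcal/mol above the complex of the two partners; C7-C9 is 2.31 Å long (bond order 0.22), N6-C8 is 2.45 Å long (0.14).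

Next comes the top itself. According to the calculation, the transition state lies at 38% of the stretch of the path in which the bonds change. As for its character, judged by how far the bond changes have come, the transition state is early. The hill stands as a 15.1 kcal/mol barrier in electronic energy above the complex of the two partners at B3LYP-D3(BJ)/def2-SVP in the gas phase. Single-point energies on the same geometries give a 17.3 kcal/mol barrier in electronic energy above the complex of the two partners at ωB97M-V/def2-TZVP//B3LYP-D3(BJ)/def2-SVP in the gas phase.

How do the two new bonds progress through the route? For the carbon-carbon bond, C7-C9 is half changed at 43% of the stretch of the path in which the bonds change. For the nitrogen-carbon bond, N6-C8 is half changed at 56% of that stretch.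

The last place to look is on the product side of the top, again at the same two gaps and at the energy. There, 48% into the stretch of the path in which the bonds change, the electronic energy at B3LYP-D3(BJ)/def2-SVP in the gas phase stands at 13.6 kcal/mol above the complex of the two partners; C7-C9 is 1.99 Å long (bond order 0.58), N6-C8 is 2.23 Å long (0.40).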